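The chain opens with two molecules drawn side by side, isobutene `C=C(C)C` and the enediol `O/C=C/O`. Written with labels they are `C[C:8](C)=[CH2:1]` and `[OH:12]/[CH:10]=[CH:4]/[OH:2]`. In the alkene, C8 carries two methyl groups and is doubly bonded to the methylene carbon C1. In the enediol, C4 and C10 share a double bond and each carries one hydrogen and one hydroxyl group: H4 and the hydroxyl group of O2 and H2 stand on C4, the hydroxyl group of O12 and H12 stands on C10. What does the opening step change? In step 1 C1-H12 and C8-C4 form and O12-H12 breaks. The drawn structures ask for three adjustments beside these. C8-C1 drops to a single bond, C4-C10 drops to a single bond, and C10-O12 rises to a double bond. The reacting atoms C1, H12, O12, C10, C4 and C8 form a ring of six atoms at the transition state. Of the six contacts around this ring, three are the bonds that form or break and three are the bonds that change their order. Neither O2 nor H2 nor H4 belongs to this ring; the drawings show their bonds unchanged between the two sides of the opening step. How far has each changing bond come at the saddle point? The optimised geometry has 1.29 Å for C1-H12 and 2.50 Å for C8-C4 and 1.31 Å for O12-H12 at the saddle point of step 1. On the meaning of the next numbers: the charges are IAO charges and the bond orders are of Wiberg's kind, in the IAO basis, at B3LYP-D3(BJ)/def2-SVP on the data set's geometries. The calculation finds a bond order of 0.51 for C1-H12 at the saddle point of step 1, a bond order of 0.36 for O12-H12 and a bond order of 0.25 for C8-C4. The bonds that change only their order show a bond order of 1.36 for C8-C1, a bond order of 1.50 for C4-C10 and a bond order of 1.33 for C10-O12.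

The product side is one molecule, `CC(C)(C)C(O)C=O`, written with labels `C[C:8](C)([CH3:1])[CH:4]([OH:2])[CH:10]=[O:12]`. It contains every atom of both reactants. C8 bears three methyl groups, one of them made of C1, its two hydrogens and H12, and is the central carbon of a tert-butyl group. C8 is bonded to C4, which bears H4 and the hydroxyl group of O2 and H2. C10 bears one hydrogen and a double bond to O12: an aldehyde group, next to the hydroxyl-bearing carbon.

Labels run through the whole chain; which of several like atoms carries a label into the next step is our convention and no finding. The second step is an isomerisation, one molecule on each side. In step 2 C10-H4 and O12-H2 form and C4-H4 and O2-H2 break. H4 is bonded to C4 in the reactant and to C10 in the product; H2 is bonded to O2 in the reactant and to O12 in the product. C4-O2 rises to a double bond and C10-O12 drops to a single bond. The reacting atoms C4, H4, C10, O12, H2 and O2 form a ring of six atoms at the transition state. All six contacts around it are changing bonds: four form or break, two change their order. The tert-butyl group, C8 included, stands outside the ring, and its bonds are drawn alike on both sides. How far has each of the two hydrogens come at this saddle point? The computed geometry has 1.57 Å for C4-H4 and 1.03 Å for O2-H2 and 1.29 Å for C10-H4 and 1.66 Å for O12-H2 at the saddle point of step 2. For the carbon-bound hydrogen the bond orders come out as a bond order of 0.30 for C4-H4 and a bond order of 0.53 for C10-H4. For the oxygen-bound hydrogen they are a bond order of 0.66 for O2-H2 and a bond order of 0.19 for O12-H2. The two carbon-oxygen bonds show a bond order of 1.29 for C4-O2 and a bond order of 1.37 for C10-O12.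

The closing side is `CC(C)(C)C(=O)CO`, written with labels `C[C:8](C)([CH3:1])[C:4](=[O:2])[CH2:10][OH:12]`. C4 is a ketone carbon, doubly bonded to O2 and flanked by the tert-butyl carbon C8 and by C10. C10 bears two hydrogens, the former H4 among them, and the hydroxyl group of O12 and the former H2. Carbonyl group and hydroxyl group have exchanged their carbons between the reactant and the product of this step. From the first structure to the last, by the labels: C1-H12, C8-C4, C10-H4 and O12-H2 are there at the end and were not at the start; O12-H12, C4-H4 and O2-H2 were there at the start and are not at the end.

How high does each saddle point stand, and which of the two steps asks for the larger climb? All energies here are electronic energies, without zero-point or thermal corrections, at B3LYP-D3/TZVP in the gas phase; a barrier counts from the side before its step, each molecule optimised on its own. The RGD1 data set reports no path followed from any of these saddle points at a DFT level: it tied each to its reaction by a trained classifier; the energies, at B3LYP-D3/TZVP, are the set's; the bond orders and charges, at B3LYP-D3(BJ)/def2-SVP on its geometries, are ours. The data set lists step 2 in the opposite direction: there the side told here as the reactant is listed as the product, and the barrier told here is counted from the data set's own energies of the saddle point and of that side. Each step is an entry of its own in the data set; we have joined them: one entry's product is the next entry's reactant, and its energies in the two entries agree within 0.05 kcal/mol. Whether a molecule would take this road, the numbers do not say. The profile in kcal/mol, heights counted from the starting molecules: step 1, a barrier of 16.8 to a saddle point at 16.8, product at -36.1; step 2, a barrier of 39.4 to a saddle point at 3.3, product at -35.2. On how one height is made: the product of step 1 lies 36.1 kcal/mol below the starting molecules; step 2's barrier is 39.4 kcal/mol; so its saddle point lies 3.3 kcal/mol above the starting molecules. On the top of this road: the highest point of this chain is the saddle point of step 1, 16.8 kcal/mol above the starting molecules. On the rise: the largest rise from a point of this chain to a later saddle point is 39.4 kcal/mol, from the product of step 1 to the saddle point of step 2. On the closing side: this chain ends 35.2 kcal/mol below the starting molecules. Step 2 has the largest barrier, 39.4 kcal/mol, which is also the largest rise to any later saddle point: judged by electronic energy, it is the slowest step of this chain. The slowest step of this chain is not its highest point: step 2 has the largest barrier, and the highest point is the saddle point of step 1.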